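The 2-methoxyphenyl member: `COc1ccccc1[C:1](=O)[O:8]/[CH:9]=[CH:3]\[C:4](C)=[O:7]>>COc1ccccc1[C:1](=O)[O:7]/[C:4](C)=[CH:3]\[CH:9]=[O:8]`. The 4-acetylphenyl member: `CC(=O)c1ccc([C:1](=O)[O:8]/[CH:9]=[CH:3]\[C:4](C)=[O:7])cc1>>CC(=O)c1ccc([C:1](=O)[O:7]/[C:4](C)=[CH:3]\[CH:9]=[O:8])cc1`. As drawn, from left to right, either reaction is a 1,5-shift of an acyl group between the two oxygens of an enol ester of a 1,3-dicarbonyl compound.

What stays the same in both reactions is the chain O8, C9, C3, C4, O7 and the carbon C1 attached to its oxygen end. Each reactant is an enol ester: C1 is the carbonyl carbon of an aroyl group, and it is bonded through O8 to C9, a vinylic carbon that carries one hydrogen. C9 is double-bonded to C3, which also carries one hydrogen, and C3 is bonded to C4, the carbonyl carbon of a methyl ketone whose oxygen is O7. In both members the new bond O7-C1 forms and the bond O8-C1 breaks. Within the chain, C4-C3 rises to a double bond and C9-O8 rises to a double bond; O7-C4 drops to a single bond and C3-C9 drops to a single bond.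

The one group that is changed is the aryl group on C1, the atom at which one bond forms and the other breaks. In the 2-methoxyphenyl member a methoxy group stands on the ring carbon next to the one that bears C1; in the 4-acetylphenyl member an acetyl group stands on the ring carbon opposite it. No bond of either ring changes in the drawing, and the acetyl group on the ring keeps its bonds as drawn. Each product is again an enol ester, with the aroyl group now on O7: the methyl group stays on C4, and C9 is an aldehyde carbon with O8 as its oxygen.

The geometries come from B3LYP-D3(BJ)/def2-SVP for both levels; which barrier is the lower is said only for gaps over 1.0 kcal/mol; a barrier means, for both members, the height above the reactant at its lowest located minimum; every barrier below is an electronic energy in the gas phase. The barriers at B3LYP-D3(BJ)/def2-SVP are 17.1 kcal/mol for the 2-methoxyphenyl member and 18.9 kcal/mol for the 4-acetylphenyl member; the gap is 1.8 kcal/mol, and the lower barrier is the 2-methoxyphenyl member's. At B3LYP-D3(BJ)/def2-TZVP, the 2-methoxyphenyl member has a barrier of 18.2 kcal/mol and the 4-acetylphenyl member one of 18.8 kcal/mol; at 0.6 kcal/mol apart the two are too close to call. The change from B3LYP-D3(BJ)/def2-SVP to B3LYP-D3(BJ)/def2-TZVP moves the 2-methoxyphenyl member's barrier by +1.1 kcal/mol and the 4-acetylphenyl member's by -0.1 kcal/mol; the 4-acetylphenyl member's barrier less the 2-methoxyphenyl member's makes a gap of +1.8 kcal/mol before the change and of +0.6 kcal/mol after, a move of 1.2 kcal/mol. Across 311 counted pairs of 235 reactions in this class, a barrier's move has a median size of 0.3 kcal/mol, a gap's move one of 0.3 kcal/mol, and eight of ten gaps move by no more than 0.7 kcal/mol; counted over the 175 pairs whose gap is called at B3LYP-D3(BJ)/def2-SVP: the same order at B3LYP-D3(BJ)/def2-TZVP in 144, the other order in none, too close to call in 31; this pair is one of those counted. Turning to a further pair of the class, the gap at B3LYP-D3(BJ)/def2-SVP carries over to B3LYP-D3(BJ)/def2-TZVP as it is, within 0.7 kcal/mol in eight cases of ten; the barriers themselves move no further in this class: 0.3 kcal/mol in the median against 0.3 kcal/mol; these numbers are on the change of level alone, not on how true either level is. With 1.2 kcal/mol, the move of this pair's gap lies beyond the allowance of 0.7 kcal/mol; the order of the two is called at B3LYP-D3(BJ)/def2-SVP and too close to call at B3LYP-D3(BJ)/def2-TZVP.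

How often such an estimate holds was counted on some computed cases of the class; for further cases it may hold less often.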